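The forecaster could see the two drawn structures, the list of bonds that change, the level of theory and the medium; no energy, no length and no bond order of the calculation was at hand. The reactant `C[C:8]1=[C:6](N)[CH2:9][CH:3]=NC1` is a six-membered ring. In it C8 carries a methyl group and is doubly bonded to C6, C6 carries the amino group, the methylene carbon C9 links C6 to C3, and C3 is doubly bonded to the ring nitrogen. The product `C[C:8]1([C:6](N)=[CH2:9])CN=[CH:3]1` holds a four-membered ring made of C8, C3, the nitrogen and the remaining ring methylene. To get from one to the other, C9-C3 breaks and C8-C3 forms, while C6-C8 drops to a single bond and C9-C6 rises to a double bond. C8 ends with four carbon neighbours, and C6, its amino group and C9 end outside the ring as a vinyl group. The reacting atoms C3, C9, C6 and C8 form a ring of four atoms at the transition state.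

From these structures the forecaster reasoned that C3 migrates as an electrophilic carbon across an enamine. A partial positive charge on C3 was expected to be eased by the lone pair of the neighbouring nitrogen. The forecaster judged C8 to be the nucleophilic end of the enamine, so C8 should be the natural landing site. This polar bias should allow C3 to pass from C9 to C8 in a single bridging arrangement, in the forecaster's view. The forecaster thought that the methyl group would add a nucleophilic push at C8. On the energy side, the forecaster argued that cutting a carbon-carbon single bond while its replacement is only partly made should be costly, and that the barrier should reflect this. The forecaster assumed that the small ring of the product and the changed conjugation of the amino group would make the step uphill. An uphill step should push the saddle point toward the product side, so the forecaster expected a late transition state. The forming bond should then already be fairly short, and the breaking bond was expected to be the shorter of the two.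

The geometry of the saddle point comes before its energy. The new bond starts from a contact across the ring, and the optimised structure has a C8-C3 distance of 2.08 Å at the transition state, on the way to a C8-C3 distance of 1.52 Å at the product end of the path. For this contact, the blind forecast of 2.20 Å for C8-C3 at the transition state was 0.12 Å too long, which counts as a hit. The old bond begins with a C9-C3 distance of 1.51 Å at the reactant end of the path, and the saddle point shows a C9-C3 distance of 2.15 Å at the transition state. The forecast of 2.05 Å for C9-C3 was 0.10 Å too short, which counts as a hit. The guess that the breaking bond would be the shorter of the two does not hold, however: C9-C3 is the longer at the transition state.

How far each bond has come is a matter of bond orders; charges are IAO charges and bond orders are Wiberg bond orders in the IAO basis, at B3LYP-D3(BJ)/def2-SVP. The saddle point has C8-C3 with a bond order of 0.42 at the transition state and C9-C3 with a bond order of 0.33. The two bonds of the carbon chain between them appear as C9-C6 with a bond order of 1.25 and C6-C8 with a bond order of 1.17. In terms of progress, C8-C3 has made 42% of its change in bond order, and C9-C3 has made 69% of its change in bond order. Over both bonds, the two forming and breaking bonds have made 56% of their change in bond order on average. As to where the saddle point lies along the path, the blind forecast that the transition state would be late does not hold: the transition state is central.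

What remains is the height of the climb and the energy of the product. As a convention, energies are given in electronic energy at M06-2X/def2-TZVP//B3LYP-D3(BJ)/def2-SVP in the gas phase, unless something else is named, and a barrier is counted from the minimum at the reactant end of the path. The four-membered ring is reached with a reaction energy of 29.7 kcal/mol in electronic energy between the minima at the two ends of the path at M06-2X/def2-TZVP//B3LYP-D3(BJ)/def2-SVP in the gas phase. With the geometry's own functional the calculation gives a 97.8 kcal/mol barrier in electronic energy above the minimum at the reactant end of the path at B3LYP-D3(BJ)/def2-SVP in the gas phase. A second functional on the same structures yields a 99.3 kcal/mol barrier in electronic energy above the minimum at the reactant end of the path at ωB97M-V/def2-TZVP//B3LYP-D3(BJ)/def2-SVP in the gas phase. The third result is a 98.7 kcal/mol barrier in electronic energy above the minimum at the reactant end of the path at M06-2X/def2-TZVP//B3LYP-D3(BJ)/def2-SVP in the gas phase. Against this value, the blind forecast of 48.0 kcal/mol for the barrier in electronic energy above the minimum at the reactant end of the path at M06-2X/def2-TZVP//B3LYP-D3(BJ)/def2-SVP in the gas phase was 50.7 kcal/mol too low.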